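In `C[C:3]1=[C:6](c2c(F)c(F)c(F)c(F)c2F)[CH2:7]C[CH2:5]1>>C[C:3]1=[CH:5]C[CH:7]=[C:6]1c1c(F)c(F)c(F)c(F)c1F.[H][H]` the bookkeeping runs like this: H7-C7 breaks, C5-H5 breaks, and H7-H5 forms. Those are the bonds drawn as made and broken, but the ring has to reshuffle as well. The starting material is a five-membered carbon ring with one double bond. That double bond joins C3, which carries a methyl group, to C6, which carries the pentafluorophenyl ring. C7 is bonded to C6, C5 is bonded to C3, and a methylene group links C7 to C5. In the product C6-C3 drops to a single bond, C7-C6 rises to a double bond and C3-C5 rises to a double bond, which leaves a ring with two double bonds. The step drawn here, read from left to right, is a loss of dihydrogen from a five-membered ring (a 1,4-elimination across the ring).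

For anyone planning this step, the open questions are plain. How high is the saddle point on the way to the hydrogen molecule? How much does that number move when the method changes and the structures stay put? And where does the step end, relative to where it started?

I want the fine print before the figure. To keep it straight, unless something else is named, an energy here is an electronic energy at ωB97M-V/def2-TZVP on geometries from B3LYP-D3(BJ)/def2-SVP in the gas phase and a barrier is counted from the reactant at its lowest located minimum. In the calculation, the step has to cross a 65.6 kcal/mol barrier at ωB97M-V/def2-TZVP//B3LYP-D3(BJ)/def2-SVP in the gas phase, in electronic energy, above the reactant at its lowest located minimum.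

Now the same saddle point gets a second look, like one crude sample run on several instruments. Keeping the structures of the saddle point and of the minima on both sides as B3LYP-D3(BJ)/def2-SVP gave them, the barrier in electronic energy above the reactant at its lowest located minimum in the gas phase is 61.6 kcal/mol at B3LYP-D3(BJ)/def2-SVP, 67.1 kcal/mol at M06-2X/6-311+G(d,p), 67.7 kcal/mol at ωB97X-D/6-311+G(d,p), 67.3 kcal/mol at ωB97X-D/def2-TZVP and 65.6 kcal/mol at ωB97M-V/def2-TZVP.

Each method can also be read against the one that built the structures. Which way does each figure move, and by how much? Starting with one pair, from B3LYP-D3(BJ)/def2-SVP to M06-2X/6-311+G(d,p)//B3LYP-D3(BJ)/def2-SVP the barrier, counted from the reactant at its lowest located minimum, rises by 5.5 kcal/mol; both barriers are in electronic energy in the gas phase. A second pair has the same starting point, and from B3LYP-D3(BJ)/def2-SVP to ωB97X-D/6-311+G(d,p)//B3LYP-D3(BJ)/def2-SVP the barrier, counted from the reactant at its lowest located minimum, rises by 6.1 kcal/mol; both barriers are in electronic energy in the gas phase. With a third pair, from B3LYP-D3(BJ)/def2-SVP to ωB97X-D/def2-TZVP//B3LYP-D3(BJ)/def2-SVP the barrier, counted from the reactant at its lowest located minimum, rises by 5.7 kcal/mol; both barriers are in electronic energy in the gas phase.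

That leaves the other end of the path: the ring with two double bonds plus the hydrogen molecule. Two methods speak to it. The step has a reaction energy of 32.3 kcal/mol at B3LYP-D3(BJ)/def2-SVP in the gas phase, in electronic energy, between the minima at the two ends of the path. The step also has a reaction energy of 32.9 kcal/mol at ωB97M-V/def2-TZVP//B3LYP-D3(BJ)/def2-SVP in the gas phase, in electronic energy, between the minima at the two ends of the path.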